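The reaction as drawn is `C[C:10]1=[CH:7][CH2:4][CH2:1][CH:13]=[C:6]1F.N#C/[CH:9]=[CH:12]/C#N>>C[c:10]1[cH:7][cH:4][cH:1][cH:13][c:6]1F.N#C[CH2:9][CH2:12]C#N`. The left-hand ring, `C[C:10]1=[CH:7][CH2:4][CH2:1][CH:13]=[C:6]1F`, has six carbons. C4 and C1 are its two neighbouring methylene carbons, and each holds one of the hydrogens that move: H4 on C4 and H1 on C1. Next to C4 stands C7, a ring carbon with one hydrogen, double-bonded to C10, which bears the methyl group. Next to C1 stands C13, also with one hydrogen, double-bonded to C6, which bears the fluorine. C10 and C6 are joined by a single bond, which closes the ring. The other molecule, `N#C/[CH:9]=[CH:12]/C#N`, has its double bond between C9 and C12; each of these two carbons bears one hydrogen and one cyano group, and the two cyano groups stand trans across that bond. Two bonds form, H4-C9 and H1-C12, and two break, H4-C4 and C1-H1. C9-C12 drops to a single bond. The products are `C[c:10]1[cH:7][cH:4][cH:1][cH:13][c:6]1F`, with the methyl group on C10 and the fluorine on C6, and `N#CCCC#N`.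

The step drawn here, read from left to right, is a transfer of two hydrogens from a dihydroarene to an alkene, drawn as one step. By bond order is meant the Wiberg bond order in the IAO basis, by charge the IAO charge. The level is B3LYP-D3(BJ)/def2-SVP in the gas phase, the energies are given in electronic energy and a barrier is counted from the complex of the two partners, unless something else is named.

The atoms to read along the path are H4, with its bonds to C4 and C9, and H1, with its bonds to C1 and C12. 2% of the way along the stretch of the path in which the bonds change, the electronic energy at B3LYP-D3(BJ)/def2-SVP in the gas phase lies 13.2 kcal/mol above the complex of the two partners; H4-C9 measures 1.97 Å (bond order 0.05), H1-C12 measures 2.01 Å (0.04), H4-C4 measures 1.11 Å (0.88), C1-H1 measures 1.11 Å (0.89).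

Where on this path does the transition state lie? 50% of the stretch of the path in which the bonds change lies before the transition state. Judged by how far the bond changes have come, the transition state is early. How high does it stand? The calculation places there a 27.2 kcal/mol barrier in electronic energy above the complex of the two partners at B3LYP-D3(BJ)/def2-SVP in the gas phase. Beside it stands a 35.5 kcal/mol barrier in electronic energy above the complex of the two partners at ωB97M-V/def2-TZVP//B3LYP-D3(BJ)/def2-SVP in the gas phase.

The bonds to read at this point are H4-C9 and H1-C12 on the side of the alkene, H4-C4 and C1-H1 on the side of the ring. 50% of the way along the stretch of the path in which the bonds change, the electronic energy at B3LYP-D3(BJ)/def2-SVP in the gas phase lies 27.2 kcal/mol above the complex of the two partners; H4-C9 measures 1.47 Å (bond order 0.36), H1-C12 measures 1.50 Å (0.34), H4-C4 measures 1.30 Å (0.54), C1-H1 measures 1.28 Å (0.56). From the point at 50% of that stretch the energy has 66.0 kcal/mol yet to fall to the minimum at the product end of the path. The step as drawn comes with a -38.8 kcal/mol reaction energy in electronic energy between the minima at the two ends of the path at B3LYP-D3(BJ)/def2-SVP in the gas phase.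

Do the two new bonds to C9 and C12 change together or one after the other? Along the path H4-C9 and H1-C12 change together. How do these two bonds compare at the transition state? H4-C9 and H1-C12 are about equally far along at the transition state. And do the two bonds that break, on C4 and C1, change together or one after the other? Along the path H4-C4 and C1-H1 change together. How do they compare at the transition state? At the transition state, H4-C4 and C1-H1 are about equally far along.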